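`CC(/C(=C\[C@H](OC(=O)/C(C)=C\C)[C@@H]1[C:2](=[CH2:6])C(=O)O[C@H]1/C=C(\C)C=O)C)=O.C1[CH:4]CCCC1`

Take the bonds C6-C4 and C6-C2 in this step: `CC(/C(=C\[C@H](OC(=O)/C(C)=C\C)[C@@H]1[C:2](=[CH2:6])C(=O)O[C@H]1/C=C(\C)C=O)C)=O.C1[CH:4]CCCC1>>C1CCC[CH:4](C1)[CH2:6][C:2]1[C@H]([C@@H](OC1=O)/C=C(\C)C=O)[C@@H](OC(/C(=C\C)C)=O)/C=C(\C(=O)C)C`. C6-C4 is the new bond, between C6, the methylene carbon of the substrate, and C4, the carbon of the cyclohexyl radical that carries the unpaired electron. C6-C2 is the double bond of the substrate, and it drops to a single bond. The change drawn is an addition of a carbon radical to the unsubstituted end of an alkene that bears a carbonyl group.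

What sits on these atoms? C6 carries two hydrogens. C4 is a ring carbon with one hydrogen. C2 belongs to a five-membered ring that holds an ester group: it is bonded to the carbonyl carbon of that ring and to a ring carbon bearing a side chain. In the product, C6 is a methylene link between C2 and C4, and the unpaired electron is drawn on C2, next to the carbonyl carbon.

Now for the geometry. How close does C4 come to C6 at the saddle point, and how far has the double bond stretched there? The substrate shows C6-C2 measuring 1.32 Å at the start of the path. The transition state has C6-C4 of length 2.41 Å at the saddle point, together with C6-C2 of length 1.34 Å at the transition state. The product has C6-C4 at 1.55 Å at the path's product end, and a C6-C2 distance of 1.48 Å at the end of the path.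

How large is the barrier, and where does the step finish? A neural network potential named OrbMol v2 gave both geometries and energies. For the energies, the scale is gas-phase free energy (Grimme's treatment of low modes, 298 K, 1 atm), from the two partners' complex. In the calculation, this addition has a barrier of 3.4 kcal/mol. The step comes with a -27.3 kcal/mol reaction energy, between the minima at either end. The start is one located arrangement of the partners, in one conformer, which need not be the lowest. The potential approximates ωB97M-V with def2-TZVPD.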